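`CC(C)[C:6](=O)[NH:1][CH3:9]`

The bonds at stake are N1-H9 and C9-H9, in the step `CC(C)[C:6](=O)[NH:1][CH3:9]>>CC(C)[C:6](=O)[NH2+:1][CH2-:9]`. A hydrogen-nitrogen bond forms and a carbon-hydrogen bond breaks: this step and the other members of its class, steps that start from one molecule, taken from two public data sets and computed anew, share this pattern of bonds. For the class it counts which bonds change and which of them share an atom, nothing else in the molecule; no member has more than 9 non-hydrogen atoms. The reactant `[CH3:9][NH:1][C:6](=O)C(C)C` is a secondary amide with seven non-hydrogen atoms. Its carbonyl carbon C6 carries an oxygen by a double bond, an isopropyl group, and the amide nitrogen N1. The isopropyl group consists of a central carbon bearing two methyl groups and one hydrogen. N1 is bonded to C6, to C9 and to one hydrogen, and it bears no formal charge. C9 is the carbon of the methyl group on that nitrogen, and H9 is one of its three hydrogens. N1 is the only non-hydrogen neighbour of C9. N1 and C9 are directly bonded, so H9 passes between two neighbouring atoms. C9-H9 breaks. The product `[CH2-:9][NH2+:1][C:6](=O)C(C)C` holds N1-H9, a new bond. N1 now bears two hydrogens and a formal positive charge, and C9, a methylene end with two hydrogens, bears a formal negative charge. These two opposite charges stand on adjacent atoms, and the molecule as a whole is neutral. Electronic energies in the gas phase, barriers from the minimum at the reactant end of the path; both levels on geometries from B3LYP-D3(BJ)/def2-SVP. This step's barrier reads 99.1 kcal/mol at B3LYP-D3(BJ)/def2-SVP and 96.5 kcal/mol at ωB97M-V/def2-TZVP, a move by -2.6 kcal/mol. In its class, 223 steps computed alike, the same change comes to -0.8 kcal/mol in the median and to between -2.2 kcal/mol and +1.9 kcal/mol in eight of ten: this step lies under the lower end of that span. Here the allowance outweighs the class's median move, -0.8 kcal/mol; the barrier at ωB97M-V/def2-TZVP of a next step computed alike is estimated by its barrier at B3LYP-D3(BJ)/def2-SVP with the class's median added, give or take 2.7 kcal/mol: in the class itself that held for eight of ten or more of the steps. With nothing added this step's barriers at B3LYP-D3(BJ)/def2-SVP and at ωB97M-V/def2-TZVP lie 2.6 kcal/mol apart; the class's median added gives a sum of 98.3 kcal/mol, 1.8 kcal/mol away: within the allowance; the allowance is the greater distance from the median to an end of the span, so a step past the end nearer the median may still lie within it. This step is one of the 223 steps counted.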